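I start with the drawn reaction, taking the 3-chlorophenyl case: `CC[C:2]#[N+:3][CH2-:1].Clc1cccc([C:4]#[N:7])c1>>CC[C:2]1=[N:3][CH2:1][N:7]=[C:4]1c1cccc(Cl)c1`. I read the left partner, `[CH2-:1][N+:3]#[C:2]CC`, atom by atom. C2 bears an ethyl group. N3 stands next to C2 and holds the formal positive charge. C1 is a methylene end and holds the formal negative charge. Now the right partner, `[N:7]#[C:4]c1cccc(Cl)c1`. It has a cyano group, with C4 joined to N7 by a triple bond. N7 carries nothing further. C4 carries the 3-chlorophenyl group.

Which bonds have to form? I read the two partners beside the drawn product. C2-C4 forms. C1-N7 forms. C2-N3 and C4-N7 are each drawn triple on the left and double on the right. The product, `CCC1=NCN=C1c1cccc(Cl)c1`, holds a five-membered ring with two nitrogens in it and one methylene between them. That is the whole change as drawn, and I commit to it for all four members.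

What differs from member to member? The left partner stays `[CH2-][N+]#CCC` every time. The group on C4 is the one thing that varies. The other three right partners are `COCC#N` with its methoxymethyl group, `CCCC#N` with its propyl group, and `N#Cc1cc(F)cc(F)c1` with its 3,5-difluorophenyl group.

I sort them by the atom bonded directly to C4. In two members that atom belongs to a benzene ring: the 3-chlorophenyl and the 3,5-difluorophenyl members. Each halogen stands two ring bonds away from that atom. The 3-chlorophenyl group has one chlorine on one side of the ring, and the 3,5-difluorophenyl group has a fluorine on each side. In the other two members the atom on C4 is a methylene carbon. The methoxymethyl group puts an oxygen directly on that methylene, with a methyl group beyond it. The propyl group is a chain of three carbons with no oxygen anywhere. So every variation starts at C4, and C1, C2, N3 and N7 look alike across the series as drawn.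

That leaves me with open questions. How high is the barrier in each member? Do the two members with a benzene ring on C4 stand side by side? Do the two with a methylene carbon on C4 stand side by side?

I need energies now. What follows is electronic energy at ωB97M-V/def2-TZVP on geometries from B3LYP-D3(BJ)/def2-SVP in the gas phase wherever nothing else is named, with each barrier counted from the separated molecules. I line up the four members, in rising order of the barrier in electronic energy above the separated molecules at ωB97M-V/def2-TZVP//B3LYP-D3(BJ)/def2-SVP in the gas phase: the methoxymethyl member, 4.8 kcal/mol; the 3,5-difluorophenyl member, 5.9 kcal/mol, and the 3-chlorophenyl member, 6.3 kcal/mol, about the same; the propyl member, 8.5 kcal/mol. The series spans a range of 3.7 kcal/mol between the lowest and the highest value of the barrier in electronic energy above the separated molecules at ωB97M-V/def2-TZVP//B3LYP-D3(BJ)/def2-SVP in the gas phase in the series.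

Now I want a second quantity, one at a time. Which quantity changes from member to member along with the barrier? The reaction energy is the obvious one to try, and I take it next. The drawn change is identical in kind in every member: two new bonds and one new ring. I line the members up again, in rising order of the reaction energy in electronic energy between the separate, relaxed molecules of the two sides at ωB97M-V/def2-TZVP//B3LYP-D3(BJ)/def2-SVP in the gas phase: the methoxymethyl member, -67.3 kcal/mol, and the 3,5-difluorophenyl member, -67.2 kcal/mol, and the 3-chlorophenyl member, -66.3 kcal/mol, about the same; the propyl member, -64.4 kcal/mol.

Next I go to the transition state itself. How far have the two new bonds come there? Bond orders are Wiberg bond orders in the IAO basis, at B3LYP-D3(BJ)/def2-SVP. The transition state is early in all four members. For the two members with a benzene ring on C4, the two forming bonds have made 23% of their change in bond order on average at the transition state of the 3-chlorophenyl member, and the two forming bonds have made 23% of their change in bond order on average at the transition state of the 3,5-difluorophenyl member. For the two members with a methylene carbon on C4, the two forming bonds have made 24% of their change in bond order on average at the transition state of the methoxymethyl member, and the two forming bonds have made 24% of their change in bond order on average at the transition state of the propyl member.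

I want the distances too, member by member. The optimised structures have 2.24 Å for C2-C4 and 2.44 Å for C1-N7 at the transition state of the 3-chlorophenyl member, and beside that 2.24 Å for C2-C4 and 2.41 Å for C1-N7 at the transition state of the methoxymethyl member. The remaining two have 2.23 Å for C2-C4 and 2.43 Å for C1-N7 at the transition state of the propyl member, and 2.23 Å for C2-C4 and 2.44 Å for C1-N7 at the transition state of the 3,5-difluorophenyl member.

One quantity remains. How evenly do the two bonds change? I keep my two groups. The benzene ring members come with a synchronicity of 0.84 at the transition state of the 3-chlorophenyl member and a synchronicity of 0.87 at the transition state of the 3,5-difluorophenyl member. The methylene members come with a synchronicity of 0.86 at the transition state of the methoxymethyl member and a synchronicity of 0.85 at the transition state of the propyl member.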